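How far along its path does the saddle point of this step lie, and where does that stand among the steps of its kind?

Let us begin with what sits on the reacting atoms in the reaction as drawn, `[CH3:5][OH:8].C/[N:3]=[CH:6]/CC1CCC1>>[CH2:5]=[O:8].C[NH:3][CH2:6]CC1CCC1`. Two molecules stand on the left. The smaller one is methanol, `[CH3:5][OH:8]`. Its carbon, C5, carries O8, H5 and two further hydrogens, and O8 carries H8. C5 bears no carbon group at all. The other molecule is the imine `C/[N:3]=[CH:6]/CC1CCC1`, with a double bond between N3 and C6. N3 bears a methyl group. C6 bears one hydrogen and a methylene group. That methylene group is joined to a cyclobutane ring, a ring of four carbons.

Now the right-hand side. One product is formaldehyde, `[CH2:5]=[O:8]`, in which C5 keeps its two further hydrogens and is doubly bonded to O8. The other product is the amine `C[NH:3][CH2:6]CC1CCC1`. There, N3 carries the methyl group, the former H8 and C6, while C6 carries the former H5, its original hydrogen, and the methylene group with the ring.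

As drawn, from left to right, this step is an uncatalysed transfer of two hydrogens from an alcohol to an imine.

Let us follow the atoms one at a time. On the oxygen side of methanol, O8-H8 breaks and H8-N3 forms, which carries H8 from oxygen to nitrogen. On the carbon side, H5-C5 breaks and H5-C6 forms, which carries H5 from one carbon to the other. Two bonds break and two bonds form, and each hydrogen crosses from one molecule to the other. Two further bonds change their order between the same atoms. C5-O8 rises to a double bond, and C6-N3 drops to a single bond.

Everything else stays as it was. The methyl group remains on N3, and the methylene group remains on C6. The bonds of the cyclobutane ring are absent from the list of bonds that change. Counted by atoms, the alcohol gives up two hydrogens and the imine takes up two, and the step as drawn ends in two separate molecules again.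

These are the bonds to keep in view along the path, which was traced from the saddle point down to both ends.

How far a bond has come means the share that it has made of its change in Wiberg bond order between the path's two ends; energies are electronic, at B3LYP-D3(BJ)/def2-SVP, in the gas phase, counted from the complex of the two partners. 33.8 kcal/mol is the barrier, +8.6 kcal/mol the reaction energy. The saddle point in numbers: H5-C6 1.53 Å (bond order 0.33), H8-N3 1.13 Å (bond order 0.63), H5-C5 1.28 Å (bond order 0.60) and O8-H8 1.40 Å (bond order 0.26). On the mean the four forming and breaking bonds have come 51% of their way at the saddle point; the 92 steps of its class computed alike show a median of 51%, eight of ten between 49% and 56%: this step lies inside that span. Halved at the median of their reaction energies, +4.0 kcal/mol, these steps show a median of 50% at the saddle points of the half with the lower reaction energies and of 54% in the other half: in this class the bonds have come less far at the saddle points of the steps with the lower reaction energies; this step is of the half with the higher reaction energies. Three classes, computed alike and ordered by their median reaction energies, each with that median and, behind it, the median of how far the bonds have come at its saddle points: 231 steps of the kind a diimide reduction of an alkene: -71.4 kcal/mol, 21%; 57 steps of the kind a 1,3-dipolar cycloaddition of a diazo compound to a nitrile: -9.7 kcal/mol, 33%; this step's own class, 92 steps: +4.0 kcal/mol, 51%. A next step of this step's class has 5 points to allow for around the class's median: eight of ten or more of its steps keep within that; less far the lower that next step's reaction energy.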